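Pencils ready, everyone. In `COC(OC)[N:7]([SiH3:4])[C:3](C)=[O:8]>>COC(OC)/[N:7]=[C:3](\C)[O:8][SiH3:4]`, the bond Si4-O8 has to be made and the bond Si4-N7 has to be broken. Trace the silyl group with your finger: on the left it is bonded to N7, and on the right it is bonded to O8. What else changes in the drawing? In the same step, N7-C3 rises to a double bond and C3-O8 drops to a single bond. C3 carries its methyl group on both sides, and N7 keeps the carbon that bears the two methoxy groups.

As drawn, from left to right, this step is a 1,3-shift of a silyl group from nitrogen to oxygen.

Now put your questions on the board. How high is the pass between these two structures? From which point do you count it? What becomes of that number when you change the level of theory, and what becomes of it when you wrap the molecule in a continuum? Leave all of these open for a moment.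

You need a convention before you can quote any energy: unless something else is named, an energy here is an electronic energy at ωB97M-V/def2-TZVP on geometries from B3LYP-D3(BJ)/def2-SVP in the gas phase, and a barrier is counted from the reactant at its lowest located minimum. How high, then? The saddle point comes with a barrier of 11.5 kcal/mol in electronic energy above the reactant at its lowest located minimum at ωB97M-V/def2-TZVP//B3LYP-D3(BJ)/def2-SVP in the gas phase.

Now the starting point of the count. The path has a minimum of its own at the reactant end, and you are free to begin there. Counted from that point, the calculation has a barrier of 11.5 kcal/mol in electronic energy above the minimum at the reactant end of the path at ωB97M-V/def2-TZVP//B3LYP-D3(BJ)/def2-SVP in the gas phase.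

Next, what about the level of theory? With the saddle point and the minima on both sides kept as optimised at B3LYP-D3(BJ)/def2-SVP, the barrier in electronic energy above the reactant at its lowest located minimum in the gas phase comes to 14.2 kcal/mol at B3LYP-D3(BJ)/def2-SVP, 12.6 kcal/mol at M06-2X/6-31G(d), 12.7 kcal/mol at M06-2X/def2-TZVP, 13.9 kcal/mol at ωB97X-D/def2-SVP and 11.5 kcal/mol at ωB97M-V/def2-TZVP.

Take the level that built the geometries as your reference, and go through the comparisons one at a time. Set against B3LYP-D3(BJ)/def2-SVP, M06-2X/6-31G(d)//B3LYP-D3(BJ)/def2-SVP lowers the barrier, counted from the reactant at its lowest located minimum, by 1.6 kcal/mol, both in electronic energy in the gas phase. Write the next one beneath it: set against B3LYP-D3(BJ)/def2-SVP, M06-2X/def2-TZVP//B3LYP-D3(BJ)/def2-SVP lowers the barrier, counted from the reactant at its lowest located minimum, by 1.5 kcal/mol, both in electronic energy in the gas phase. Then comes the third: set against B3LYP-D3(BJ)/def2-SVP, ωB97X-D/def2-SVP//B3LYP-D3(BJ)/def2-SVP moves the barrier, counted from the reactant at its lowest located minimum, by 0.3 kcal/mol, which counts as about the same, both in electronic energy in the gas phase.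

And the continuum? Take the first solvent with both models. Going from the gas phase to a conductor-like polarizable continuum model of acetonitrile at B3LYP-D3(BJ)/def2-SVP, in electronic energy, moves the barrier, counted from the reactant at its lowest located minimum, by 0.6 kcal/mol, which counts as about the same, and going from the gas phase to the SMD (solvation model based on density) continuum model of acetonitrile at B3LYP-D3(BJ)/def2-SVP, in electronic energy, moves the barrier, counted from the reactant at its lowest located minimum, by 0.1 kcal/mol, which counts as about the same. Now ask the same of the second solvent. Going from the gas phase to a conductor-like polarizable continuum model of toluene at B3LYP-D3(BJ)/def2-SVP, in electronic energy, moves the barrier, counted from the reactant at its lowest located minimum, by 0.3 kcal/mol, which counts as about the same, and going from the gas phase to the SMD (solvation model based on density) continuum model of toluene at B3LYP-D3(BJ)/def2-SVP, in electronic energy, moves the barrier, counted from the reactant at its lowest located minimum, by 0.1 kcal/mol, which counts as about the same.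

Where does the step lead? The step shows a 6.7 kcal/mol reaction energy in electronic energy between the minima at the two ends of the path at B3LYP-D3(BJ)/def2-SVP in the gas phase. The calculation also reports a 4.2 kcal/mol reaction energy in electronic energy between the minima at the two ends of the path at ωB97M-V/def2-TZVP//B3LYP-D3(BJ)/def2-SVP in the gas phase.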